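`C[CH2:6]OC(N)[C:2](N)=[O:3]`

Let us put the bond changes on the board before anything else. C6-C2 forms, O3-H6 forms, C6-H6 breaks, and C2-O3 drops to a single bond. That is the whole step, written out as `C[CH2:6]OC(N)[C:2](N)=[O:3]>>C[CH:6]1OC(N)[C:2]1(N)[OH:3]`.

We start from `C[CH2:6]OC(N)[C:2](N)=[O:3]`, an open chain. C6 is the methylene carbon of the ethoxy group, bonded to a methyl group, to the ether oxygen and to H6. C2 is the carbonyl carbon of the amide group, and O3 is its oxygen. Between the ether oxygen and C2 sits one carbon that bears an amino group. In `C[CH:6]1OC(N)[C:2]1(N)[OH:3]` the chain has closed: C6, the ether oxygen, the amino-bearing carbon and C2 make a ring of four atoms as drawn, and C2 now carries an amino group and a hydroxyl group whose hydrogen is H6.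

At the saddle point the reacting atoms C6, H6, O3 and C2 themselves form a ring of four atoms. The saddle point and the minima on both sides of it are optimised at B3LYP-D3(BJ)/def2-SVP; each of the other levels we have is a single point on those structures.

What do we want to know? How high is the barrier of this step, and by how much does the number differ when the level is changed? Before any energy goes on the board we fix the convention: barriers are counted from the minimum at the reactant end of the path; unless something else is named they are given in electronic energy, in the gas phase, at B3LYP-D3(BJ)/def2-SVP.

We take the shifts before the barriers, beginning with the level that keeps the basis set of the optimisation. On that comparison, going from B3LYP-D3(BJ)/def2-SVP to B3LYP/def2-SVP//B3LYP-D3(BJ)/def2-SVP, in electronic energy in the gas phase, moves the barrier, counted from the minimum at the reactant end of the path, by 0.7 kcal/mol, which counts as about the same. Next we turn to the two levels with the other basis set. For one of them, going from B3LYP-D3(BJ)/def2-SVP to M06-2X/def2-TZVP//B3LYP-D3(BJ)/def2-SVP, in electronic energy in the gas phase, raises the barrier, counted from the minimum at the reactant end of the path, by 3.3 kcal/mol. For the other, going from B3LYP-D3(BJ)/def2-SVP to ωB97M-V/def2-TZVP//B3LYP-D3(BJ)/def2-SVP, in electronic energy in the gas phase, raises the barrier, counted from the minimum at the reactant end of the path, by 1.4 kcal/mol.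

Now the barriers themselves, in the same order of levels. The geometry's own level gives a 76.3 kcal/mol barrier in electronic energy above the minimum at the reactant end of the path at B3LYP-D3(BJ)/def2-SVP in the gas phase. Beside it we write a 76.9 kcal/mol barrier in electronic energy above the minimum at the reactant end of the path at B3LYP/def2-SVP//B3LYP-D3(BJ)/def2-SVP in the gas phase. Then comes a 79.6 kcal/mol barrier in electronic energy above the minimum at the reactant end of the path at M06-2X/def2-TZVP//B3LYP-D3(BJ)/def2-SVP in the gas phase. The fourth entry in the column is a 77.7 kcal/mol barrier in electronic energy above the minimum at the reactant end of the path at ωB97M-V/def2-TZVP//B3LYP-D3(BJ)/def2-SVP in the gas phase.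

What remains is the energy between the two ends of the path, again level by level. The calculation finds a 27.6 kcal/mol reaction energy in electronic energy between the minima at the two ends of the path at B3LYP-D3(BJ)/def2-SVP in the gas phase. Under it goes a 28.7 kcal/mol reaction energy in electronic energy between the minima at the two ends of the path at B3LYP/def2-SVP//B3LYP-D3(BJ)/def2-SVP in the gas phase. We then have a 23.7 kcal/mol reaction energy in electronic energy between the minima at the two ends of the path at M06-2X/def2-TZVP//B3LYP-D3(BJ)/def2-SVP in the gas phase. The column closes with a 22.2 kcal/mol reaction energy in electronic energy between the minima at the two ends of the path at ωB97M-V/def2-TZVP//B3LYP-D3(BJ)/def2-SVP in the gas phase.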